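`Cl[C:7]([CH:3]=[C:10]=[O:8])=[O:1].O=[N+]([O-])c1cccc([CH:6]=[O:5])c1`

How does the barrier to closing this ring change when the group on C7 is chloro and when it is methyl?

Start with what the drawings show. The two ketenes are `[O:8]=[C:10]=[CH:3][C:7](=[O:1])Cl` and `C[C:7](=[O:1])[CH:3]=[C:10]=[O:8]`, and each meets the same aldehyde, `[O:5]=[CH:6]c1cccc([N+](=O)[O-])c1`. In the chloro member a chlorine atom sits on C7, and in the methyl member a methyl group sits there. C7 holds the carbonyl oxygen O1 and is joined to C3 on its other side. Two bonds form: O1-C6 and C10-O5. The varied group therefore stands on an atom that takes no new bond, right next to O1, which does take one. Around the ring, O1-C7 drops to a single bond, C7-C3 rises to a double bond, and C3-C10 drops to a single bond. C6-O5 drops to a single bond as well. The product is a six-membered ring.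

The forecaster reasoned that O5 would attack C10 and that this attack would dominate the barrier. The forecaster thought that a chloro group on C7 would withdraw electron density and make C10 more electrophilic. It reasoned that the chloro group would stabilise the negative charge building on the acyl fragment. It reasoned that a methyl group would do the opposite. The forecaster expected the chloro member to have the lower barrier, and it guessed a size for the gap between the two members.

Unless something else is named, an energy here is an electronic energy at ωB97M-V/def2-TZVP on geometries from B3LYP-D3(BJ)/def2-SVP in the gas phase, and a barrier is counted from the separated molecules. The blind forecast that the chloro member would have the lower barrier does not hold: the barrier in electronic energy above the separated molecules at ωB97M-V/def2-TZVP//B3LYP-D3(BJ)/def2-SVP in the gas phase for the chloro member, 5.4 kcal/mol, is higher than that for the methyl member, 3.5 kcal/mol. For the size of the gap, the blind forecast of 3.0 kcal/mol for the gap by which the chloro member would lie below the other, both barriers taken in electronic energy above the separated molecules at ωB97M-V/def2-TZVP//B3LYP-D3(BJ)/def2-SVP in the gas phase, came out 4.9 kcal/mol too large. The barrier in electronic energy above the separated molecules at ωB97M-V/def2-TZVP//B3LYP-D3(BJ)/def2-SVP in the gas phase of the chloro member lies 1.9 kcal/mol above that of the methyl member.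

Now look at each transition state, bond by bond. The bond orders are of Wiberg's kind, in the IAO basis and the charges are IAO charges, at B3LYP-D3(BJ)/def2-SVP. The forming bond nearest the varied group is O1-C6, and its partner is C10-O5. C10-O5 is further along than O1-C6 at the transition state of the chloro member. Over the two forming bonds, the mean share of their change in bond order that the two forming bonds have made at the transition state of the methyl member, 21%, is smaller than that at the transition state of the chloro member, 32%. How evenly do they change? The synchronicity at the transition state of the chloro member, 0.58, is smaller than that at the transition state of the methyl member, 0.80. And where on the path do the saddle points stand? The transition state is early in both members.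

Where does the step end? The reaction energy in electronic energy between the separate, relaxed molecules of the two sides at ωB97M-V/def2-TZVP//B3LYP-D3(BJ)/def2-SVP in the gas phase for the chloro member, -18.0 kcal/mol, is higher than that for the methyl member, -28.9 kcal/mol. For a second reading of the two barriers, the barrier in electronic energy above the separated molecules at B3LYP-D3(BJ)/def2-SVP in the gas phase for the methyl member, -2.0 kcal/mol, is lower than that for the chloro member, 1.0 kcal/mol.

Then come the charges on the reacting atoms. The two members are about the same in the charge on O1, the charge on C10 and the charge on C6, all at the transition state. That leaves O5, the oxygen of the aldehyde. The charge on O5 at the transition state of the methyl member, -0.40 e, is more negative than that at the transition state of the chloro member, -0.33 e.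

Does the charge on O5 go along with the barrier here?

In this pair the lower barrier in electronic energy above the separated molecules at ωB97M-V/def2-TZVP//B3LYP-D3(BJ)/def2-SVP in the gas phase goes with the more negative charge on O5 at the transition state.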